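I start where the forecaster started. The forecaster thought of a three-atom unit adding across a triple bond in one go. I note the atoms before going on. Partner A is `[CH:5]#[N+:3][CH2-:4]`, which bears N3, C4 and C5, and partner B is `C[C:7]#[C:9]COC`, which bears C7 and C9. In partner A the carbanion carbon C4 sits next to the positively charged N3, and C5 stands on the other side of N3. In partner B the carbon C7 bears a methyl group and C9 bears a methoxymethyl group. C4-C7 forms and C5-C9 forms, so a five-membered ring closes. That much I read off the drawing.

Now the reasoning behind the numbers that were ventured. The forecaster judged the three-atom partner to be very nucleophilic, with its occupied orbital expected, probably mistakenly, to weigh on the carbanion end; in this nitrile ylide that orbital is usually taken to weigh more on the nitrile carbon C5. The forecaster reasoned that the two alkyl-type groups on the triple bond would polarise it only weakly. A nucleophilic partner meeting an unpolarised triple bond should cross easily, so the climb from the complex was expected to be low. I commit to that as the opening position on the energy.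

Next the geometry as it was pictured. The forecaster argued that the carbanion end would reach its carbon sooner than the other end would reach its own. It reasoned that the methyl-bearing carbon would be the more open and the slightly more electrophilic of the two. The carbon with the methoxymethyl group was thought to be the more encumbered, so the second contact should trail. The forecaster concluded that the ring closure would release a great deal of energy, and that the saddle point should therefore come early with both contacts still long. The contact at the carbanion end was expected to be the shorter one.

That is the whole position. Now I walk through the computed structure, item by item.

I take the nitrile-carbon end to begin with. The optimised saddle point has C5-C9 measuring 2.45 Å at the transition state. The forecast of 2.50 Å for C5-C9 was 0.05 Å too long, which counts as a hit.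

On to the carbanion end. Here I find C4-C7 measuring 2.43 Å. For this distance, the forecast of 2.25 Å for C4-C7 was 0.18 Å too short.

I set the two contacts side by side and let the calculation speak: C5-C9 at the transition state, 2.45 Å, and C4-C7, 2.43 Å, are about the same. The vibration that carries the system over the top is a single imaginary frequency of 389i cm-1.

Distances are one yardstick. Bond orders are another, and I need the convention before I use them: bond orders are Wiberg bond orders in the IAO basis and charges are IAO charges, at B3LYP-D3(BJ)/def2-SVP. With that settled, C5-C9 has made 19% of its change in bond order at the transition state, and C4-C7 has made 21% of its change in bond order. The triple bond of partner B is my next check, and it shows a bond order of 2.56 for C9-C7. How does the change spread along the path? Along the path the bonds change in one stage.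

Where on the path does this point sit? The blind forecast that the transition state would be early holds: this is an early transition state.

The energy is what remains. I fix the convention once: what follows is electronic energy at ωB97M-V/def2-TZVP on geometries from B3LYP-D3(BJ)/def2-SVP in the gas phase wherever nothing else is named, with each barrier counted from the complex of the two partners. The far end of the path comes in as a -91.2 kcal/mol reaction energy in electronic energy between the minima at the two ends of the path at ωB97M-V/def2-TZVP//B3LYP-D3(BJ)/def2-SVP in the gas phase. The climb itself is a barrier of 12.3 kcal/mol in electronic energy above the complex of the two partners at ωB97M-V/def2-TZVP//B3LYP-D3(BJ)/def2-SVP in the gas phase. On that height, the blind forecast of 10.0 kcal/mol for the barrier in electronic energy above the complex of the two partners at ωB97M-V/def2-TZVP//B3LYP-D3(BJ)/def2-SVP in the gas phase was 2.3 kcal/mol too low.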